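Two bonds have to be made in `C1CC1[N+:3](=[CH2:2])[O-:1].O=C(C(F)(F)F)[CH:7]=[CH2:9]>>O=C(C(F)(F)F)[C@@H:7]1[CH2:2][N:3](C2CC2)[O:1][CH2:9]1`: C2-C7 and O1-C9. The step drawn here, read from left to right, is a 1,3-dipolar cycloaddition of a nitrone to an alkene. Nothing has to be broken outright, but C2-N3 drops to a single bond and C7-C9 drops to a single bond. The left-hand molecule is a nitrone: a methylene carbon, C2, is double-bonded to N3, which carries a formal plus charge, and N3 is joined to O1, which carries a formal minus charge. A cyclopropyl ring stands on N3, attached through one of its three carbons. The partner is a small enone. C7 and C9 are its two alkene carbons: C9 is a terminal methylene, and C7 has one hydrogen and a trifluoroacetyl group, a ketone carbonyl carrying a trifluoromethyl group. On the product side the two molecules are one, an isoxazolidine, a saturated five-membered ring of O1, N3, C2, C7 and C9. The new C2-C7 bond joins the nitrone's methylene carbon to the carbon bearing the trifluoroacetyl group, and the new O1-C9 bond joins the oxygen to the alkene's methylene end. N3 and O1 are neutral in the ring, and C7 is drawn as a stereocentre with one configuration. One set of geometries, optimised at B3LYP-D3(BJ)/def2-SVP, serves both levels; by reaction energy is meant the difference between the separate, relaxed molecules of the two sides; electronic energies in the gas phase are used throughout. This step's reaction energy is -30.8 kcal/mol at M06-2X/def2-TZVP and -32.1 kcal/mol at ωB97M-V/def2-TZVP, a shift of -1.3 kcal/mol. In this class, with 482 steps counted, the shift has a median of -1.6 kcal/mol, eight of ten from -2.5 kcal/mol to -0.8 kcal/mol; this step, one of those counted, lies inside that span. As to a further step of the class, the class's rule gives its reaction energy at ωB97M-V/def2-TZVP as the one at M06-2X/def2-TZVP less 1.6 kcal/mol, usually to within 0.9 kcal/mol, that span's farthest reach from its median; that margin is on the change of level alone. Worked on this step, -30.8 kcal/mol less 1.6 kcal/mol makes -32.4 kcal/mol; at ωB97M-V/def2-TZVP the calculation gives -32.1 kcal/mol, 0.3 kcal/mol away, inside the margin.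

How often such an estimate holds was counted on some computed cases of the class; for further cases it may hold less often.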